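`CC(=O)N(C)c1ccc[c:3]([N+:9]#[C-:7])c1`

The question asks which bonds change in the step below and how its barrier comes out in two kinds of calculation. C3 is a ring carbon that bears the isocyano group, with N9 bonded directly to it and C7 at the outer end of the group: `CC(=O)N(C)c1ccc[c:3]([N+:9]#[C-:7])c1>>CC(=O)N(C)c1ccc[c:3]([C:7]#[N:9])c1`. As drawn, from left to right, this step is a rearrangement of an isocyanide to a nitrile.

The reactant, `[C-:7]#[N+:9][c:3]1cccc(N(C)C(C)=O)c1`, is built on a benzene ring of six carbon atoms with two substituents. In the isocyano group, N9 bears a formal positive charge and C7 a formal negative charge, and a triple bond joins these two atoms. N9 is thus bonded to C3 and to C7, while C7 has no other partner. Both ring neighbours of C3 carry a hydrogen atom. One of these neighbours separates C3 from the ring carbon that holds the second substituent, so the two substituents stand meta to each other. That second substituent is an amide group attached through its nitrogen. This nitrogen has three carbon neighbours: the ring carbon, the carbon of a methyl group and the carbonyl carbon of an acetyl group.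

Two bonds change at the reacting atoms: C3-N9 breaks and C3-C7 forms. The amide group and the remaining ring atoms carry the same bonds on both sides of the arrow. What is new in the product, `CC(=O)N(C)c1ccc[c:3]([C:7]#[N:9])c1`, is a cyano group on the ring: C3 now bears C7, C7 keeps its triple bond to N9, N9 stands at the end of the group, and neither atom carries a formal charge.

Counted from the reactant at its lowest located minimum: electronic energies, gas phase, geometries from B3LYP-D3(BJ)/def2-SVP throughout. This step's barrier is 42.3 kcal/mol at B3LYP/def2-SVP and 42.9 kcal/mol at B3LYP-D3(BJ)/def2-SVP: it moves by +0.6 kcal/mol. The class's own record, 192 steps computed alike: a median move of +0.2 kcal/mol, eight of ten from -0.1 kcal/mol to +0.4 kcal/mol: this step lies over the upper end of that span. Between B3LYP/def2-SVP and B3LYP-D3(BJ)/def2-SVP the class's median move is small, +0.2 kcal/mol: on a next step of this class computed alike it is the allowance that counts: 0.3 kcal/mol around the barrier at B3LYP/def2-SVP with the median added, as in eight of ten or more of these steps. On this step itself 42.3 kcal/mol with the median added gives 42.5 kcal/mol, 0.4 kcal/mol from the 42.9 kcal/mol at B3LYP-D3(BJ)/def2-SVP: outside that allowance.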